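`C/[N+:8]([O-:9])=[CH:3]/C1CC1.C[C:2]#[CH:1]>>C[N:8]1[O:9][C:2](C)=[CH:1][C@H:3]1C1CC1`

`C/[N+:8]([O-:9])=[CH:3]/c1ccccc1Cl.C[C:2]#[CH:1]>>C[N:8]1[O:9][C:2](C)=[CH:1][C@H:3]1c1ccccc1Cl`

The two reactions shown share their class: either one, taken from left to right as drawn, is a 1,3-dipolar cycloaddition of a nitrone to an alkyne.

The one change between the two structures is the group on C3: a cyclopropyl ring in the cyclopropyl member, a 2-chlorophenyl ring in the 2-chlorophenyl member. The left-hand side of each reaction holds two separate molecules. One is the nitrone, with C3 double-bonded to N8, a positive charge on N8, a negative charge on O9 and a methyl group on N8. The other is the alkyne, with a triple bond between C1, which carries a hydrogen, and C2, which carries a methyl group. The right-hand side holds one molecule, built around a five-membered ring of N8, O9, C2, C1 and C3. Two bonds are new in both reactions: C3-C1 and O9-C2. C3-N8 drops to a single bond, C1-C2 drops to a double bond, and the formal charges on N8 and O9 are gone. The changed group stands directly on C3, an atom whose bonds change. On the left-hand side, C3 is a carbon of the nitrone's double bond; on the right-hand side, it is the ring carbon bonded to N8 and C1. In the 2-chlorophenyl member, the chlorine stands on the carbon next to the one bonded to C3.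

Reaction energies are ranked with their signs, the more negative being the lower, and not ranked at 1.0 kcal/mol or less apart; structures are not part of the comparison: reactants and products are those optimised at B3LYP-D3(BJ)/def2-SVP for both levels; right-hand side less left-hand side, taken between the separate, relaxed molecules of the two sides: that is either member's reaction energy; the four reaction energies are electronic energies, computed for the gas phase.

Taken at B3LYP-D3(BJ)/def2-SVP, the reaction energy is -49.8 kcal/mol in the cyclopropyl member's case and -45.6 kcal/mol in the 2-chlorophenyl member's; the two differ by 4.2 kcal/mol, with the cyclopropyl member the lower.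

At ωB97M-V/def2-TZVP, -50.8 kcal/mol is computed as the reaction energy of the cyclopropyl member, -49.3 kcal/mol as that of the 2-chlorophenyl member, so that the cyclopropyl member lies 1.5 kcal/mol lower.

The difference, the 2-chlorophenyl member's reaction energy less the cyclopropyl member's, is itself a reaction energy: that of a formal exchange, the 2-chlorophenyl member's reaction run forwards and the cyclopropyl member's run backwards.

The shifts from B3LYP-D3(BJ)/def2-SVP to ωB97M-V/def2-TZVP are -1.0 kcal/mol (the cyclopropyl member) and -3.7 kcal/mol (the 2-chlorophenyl member); the difference between the two changes by 2.7 kcal/mol, from +4.2 kcal/mol to +1.5 kcal/mol.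

For this class the count runs over 293 pairs, which draw on 297 reactions: a reaction energy shifts by 0.9 kcal/mol in the median, a difference by 0.7 kcal/mol (sizes only); eight in ten differences change by 1.9 kcal/mol at most; of 188 pairs with a lower member at B3LYP-D3(BJ)/def2-SVP, that member is still the lower at ωB97M-V/def2-TZVP in 174, the other one in none, and the call is too close in 14; this pair was itself counted.

For one more pair from the class, carry the difference at B3LYP-D3(BJ)/def2-SVP over unchanged; eight times out of ten the difference at ωB97M-V/def2-TZVP lies within 1.9 kcal/mol of that; of the 188 ranked pairs the ranking survives in 174; single reaction energies are shifted more, but less than twice as much: 0.9 kcal/mol against 0.7 kcal/mol in the median; what is measured is the change of level, not the error of either level.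

In this pair the difference changes by 2.7 kcal/mol, outside the rule's 1.9 kcal/mol; the cyclopropyl member stays the lower member, at B3LYP-D3(BJ)/def2-SVP and at ωB97M-V/def2-TZVP.

How often such an estimate holds was counted on some computed cases of the class; for further cases it may hold less often.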